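Groups at the reacting carbons, read off `O=[C:6]=[C:5](F)F.FC(F)(F)[C:8]#[CH:4]>>O=[C:6]1[C:5](F)(F)[CH:4]=[C:8]1C(F)(F)F`: the ketene `O=[C:6]=[C:5](F)F` has two fluorines on C5 and a doubly bonded oxygen on C6, and the alkyne `FC(F)(F)[C:8]#[CH:4]` has a trifluoromethyl group on C8 and one hydrogen on C4. The step drawn here, read from left to right, is a [2+2] cycloaddition of a ketene with an alkyne to a cyclobutenone. In the ketene, C6 has two neighbours, the oxygen and C5, each joined to it by a double bond. In the alkyne, C8 and C4 are the two ends of the triple bond, and C4 is the terminal carbon. The product `O=[C:6]1[C:8](C(F)(F)F)=[CH:4][C:5]1(F)F` has a four-membered ring made entirely of carbons, with a ketone oxygen on the outside of the ring. Two bonds form: C5-C4 joins the fluorinated ketene carbon to the hydrogen-bearing alkyne carbon, and C6-C8 joins the middle ketene carbon to the alkyne carbon with the trifluoromethyl group. No bond is gone outright. C5-C6 drops to a single bond. C8-C4 is a triple bond on the reactant side and a double bond on the product side, the one double bond inside the ring. Carbonyl carbon C6 has C5 on one side and C8 on the other. One set of geometries, optimised at B3LYP-D3(BJ)/def2-SVP, serves both levels; the energies are electronic, in the gas phase; a reaction energy is the difference between the separate, relaxed molecules of the two sides. The reaction energy of this step is -73.6 kcal/mol at B3LYP-D3(BJ)/def2-SVP, -73.3 kcal/mol at ωB97M-V/def2-TZVP; that is a shift of +0.3 kcal/mol. Within the class, over 76 counted steps, the median shift is +2.2 kcal/mol and eight of ten fall between +0.3 kcal/mol and +3.5 kcal/mol; this step, one of those counted, lies at the lower end of that span. For a further step of this class, the class's rule gives that step's reaction energy at ωB97M-V/def2-TZVP as the one at B3LYP-D3(BJ)/def2-SVP plus 2.2 kcal/mol, usually to within 1.9 kcal/mol, that span's farthest reach from its median; it is the shift's spread that the margin measures: how near either level comes to the true value is another matter. Worked on this step, -73.6 kcal/mol plus 2.2 kcal/mol makes -71.4 kcal/mol; the calculation at ωB97M-V/def2-TZVP has -73.3 kcal/mol; the difference, 1.9 kcal/mol, is inside the margin.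

How often such an estimate holds was counted on some computed cases of the class; for further cases it may hold less often.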